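`CC[C:2](/[CH:1]=[N:3]/C(OC)OC)=[N+:4]=[N-:7]`

One bond has to be made, N3-N7, and the drawing shows none that breaks outright: `CC[C:2](/[CH:1]=[N:3]/C(OC)OC)=[N+:4]=[N-:7]>>CC[c:2]1[cH:1][n:3](C(OC)OC)[n:7][n:4]1`. N7 is the terminal nitrogen of the diazo group on C2, and N4 is its inner nitrogen, with the formal positive charge on N4 and the formal negative charge on N7. N3 is the imine nitrogen: it is double-bonded to C1 and carries the dimethoxymethyl group. C2 also bears the ethyl group, and a single bond joins C1 to C2. Closing N3-N7 makes a ring whose atoms run C2, C1, N3, N7, N4 and back to C2. On the right, N3-C1, C1-C2 and N4-N7 are all bonds of that ring. The product `CCc1cn(C(OC)OC)nn1` has a five-membered ring with three nitrogens in a row, an ethyl group on one ring carbon and the dimethoxymethyl group on a ring nitrogen. The step drawn here, read from left to right, is a ring closure of an alpha-diazoimine to a 1,2,3-triazole.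

For the energies, unless something else is named, an energy here is an electronic energy at B3LYP-D3(BJ)/def2-SVP in the gas phase and a barrier is counted from the minimum at the reactant end of the path. For the bonds, by bond order is meant the Wiberg bond order in the IAO basis. The pair to watch is N3 and N7.

How far apart do N3 and N7 stand, and at what energy, at the earliest point to look at? Once 1% of the stretch of the path in which the bonds change lies behind, the electronic energy at B3LYP-D3(BJ)/def2-SVP in the gas phase has come to 5.6 kcal/mol above the minimum at the reactant end of the path; N3-N7 measures 2.61 Å (bond order 0.14).

Where does the transition state lie? The transition state is reached at 33% of the stretch of the path in which the bonds change.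

How high does it stand? The calculation finds a barrier that comes to 7.6 kcal/mol in electronic energy above the minimum at the reactant end of the path at B3LYP-D3(BJ)/def2-SVP in the gas phase. Beside it stands a barrier that comes to 9.2 kcal/mol in electronic energy above the minimum at the reactant end of the path at ωB97M-V/def2-TZVP//B3LYP-D3(BJ)/def2-SVP in the gas phase.

How far has the bond change come at that saddle point? Judged by how far the bond change has come at the transition state, 22% (under 40% early, over 60% late), the transition state is early; the per cent of the stretch says where it lies on the way, which is another measure. Along the path the bonds change in one stage.

At what point of the stretch does N3-N7 pass the middle of its change? N3-N7 reaches half of its change at 62% of the stretch of the path in which the bonds change.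

How close have N3 and N7 come at the last point to look at here? Once 74% of the stretch of the path in which the bonds change lies behind, the electronic energy at B3LYP-D3(BJ)/def2-SVP in the gas phase has come to 1.2 kcal/mol above the minimum at the reactant end of the path; N3-N7 measures 1.73 Å (bond order 0.83).

At 74% of that stretch the path is not yet at its end: the energy there lies 22.0 kcal/mol above the minimum at the product end of the path. The whole step comes out with a reaction energy of -20.8 kcal/mol in electronic energy between the minima at the two ends of the path at B3LYP-D3(BJ)/def2-SVP in the gas phase.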